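`C[C:8](C)=[O+:5][O-:2].N#CC(C#N)C[OH:9]`

We have to make two bonds, C8-O9 and O2-H9, and break one, O9-H9, and the reaction on the board is `C[C:8](C)=[O+:5][O-:2].N#CC(C#N)C[OH:9]>>C[C:8](C)([O:5][OH:2])[O:9]CC(C#N)C#N`. The step drawn here, read from left to right, is an addition of the O-H bond of a single water or alcohol molecule across a carbonyl oxide, computed in the gas phase.

Let us read the left-hand side slowly. C8 carries two methyl groups and a double bond to O5. O5 bears the positive charge and is joined to O2, and O2 bears the negative charge. In the partner, O9 holds H9 and a methylene group, and that methylene group is joined to a carbon that carries two cyano groups.

Now the right-hand side. C8 has four single bonds there: two to the methyl groups, one to O5 and one to O9. O5 is joined to O2, O2 holds the former H9, and both formal charges are gone. C8-O5 drops to a single bond. O9 keeps its methylene group and has C8 as its new neighbour in place of H9. The cyano groups and the carbon that carries them are drawn alike on both sides.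

So H9 goes from one oxygen, O9, to another, O2, and C8 takes up O9. Three things stay open for us as we walk the path: the place of the transition state, its height, and the progress of the three bonds there.

Two conventions go up on the board. The setting, unless another is named: electronic energy, B3LYP-D3(BJ)/def2-SVP, the gas phase, with a barrier measured from the complex of the two partners. The bond orders are of Wiberg's kind, in the IAO basis.

We put our eyes on H9, with its bonds to O9 and O2, and on the contact C8-O9. 26% into the stretch of the path in which the bonds change, the electronic energy at B3LYP-D3(BJ)/def2-SVP in the gas phase stands at 11.0 kcal/mol above the complex of the two partners; C8-O9 is 2.15 Å long (bond order 0.21), O2-H9 is 1.42 Å long (0.28), O9-H9 is 1.07 Å long (0.60).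

Where does the transition state lie? The transition state lies at 33% of the stretch of the path in which the bonds change. How high is the barrier? The calculation finds an 11.7 kcal/mol barrier at B3LYP-D3(BJ)/def2-SVP in the gas phase, in electronic energy, above the complex of the two partners. Beside it we place an 11.5 kcal/mol barrier at ωB97M-V/def2-TZVP//B3LYP-D3(BJ)/def2-SVP in the gas phase, in electronic energy, above the complex of the two partners. How far have the three bonds come at the transition state? The three forming and breaking bonds have made 34% of their change in bond order at the transition state, on average: by that measure (under 40% early, over 60% late) it is early; where it lies on the way, in per cent of the stretch, is another measure. The path runs in one stage.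

We turn to O9 and H9 once more, with C8 and O2 in view. 75% into the stretch of the path in which the bonds change, the electronic energy at B3LYP-D3(BJ)/def2-SVP in the gas phase stands at 5.6 kcal/mol below the complex of the two partners; C8-O9 is 1.69 Å long (bond order 0.72), O2-H9 is 0.99 Å long (0.75), O9-H9 is 1.69 Å long (0.12). The path goes on beyond the point at 75% of that stretch: the energy there is still 19.2 kcal/mol above the minimum at the product end of the path. For the step as a whole we have a reaction energy of -24.8 kcal/mol at B3LYP-D3(BJ)/def2-SVP in the gas phase, in electronic energy, between the minima at the two ends of the path.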